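`C[C:7]1=[CH:1][CH:2]=[CH:8]C1.O=C[C:3](Cl)=[CH2:5]`

Student: How high is the barrier of this cycloaddition, and how does the number depend on the level at which I ask?

Tutor: Begin with the bonds. C7-C3 forms and C8-C5 forms; these are the two new bonds between the molecules. Within the diene `C[C:7]1=[CH:1][CH:2]=[CH:8]C1`, C7-C1 drops to a single bond, C2-C8 drops to a single bond, and C1-C2 rises to a double bond. In the partner `[CH2:5]=[C:3](Cl)C=O`, C3-C5 drops to a single bond. With the labels in place the whole step is `C[C:7]1=[CH:1][CH:2]=[CH:8]C1.O=C[C:3](Cl)=[CH2:5]>>C[C@@:7]12C[C@@H:8]([CH:2]=[CH:1]1)[CH2:5][C@@:3]2(Cl)C=O`. C7 carries the methyl group, C3 carries both the chlorine and the aldehyde group, and C5 is a methylene end. In the product `C[C@:7]12[CH:1]=[CH:2][C@H:8](C1)[CH2:5][C@@:3]2(Cl)C=O` the substituted carbons C7 and C3 are therefore neighbours. At the saddle point the reacting atoms form a ring of six atoms, the shape is endo, and the chloro aldehyde is s-cis.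

The saddle point and the minima on both sides were optimised at B3LYP-D3(BJ)/def2-SVP in the gas phase. Every other level is a single point on those same geometries. What remains open is this: how high is the climb at the geometry's own level, and what does each of the other levels make of it?

A convention comes before any energy: barriers are counted from the separated molecules; unless something else is named they are given in electronic energy, in the gas phase, at B3LYP-D3(BJ)/def2-SVP. At the level of the geometries the calculation finds a barrier in electronic energy above the separated molecules at B3LYP-D3(BJ)/def2-SVP in the gas phase that comes to 0.7 kcal/mol. The product side lies at a reaction energy of -28.2 kcal/mol in electronic energy between the separate, relaxed molecules of the two sides at B3LYP-D3(BJ)/def2-SVP in the gas phase.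

Now keep the name of that level and exchange only the basis set. The single points yield a barrier in electronic energy above the separated molecules at B3LYP-D3(BJ)/def2-TZVP//B3LYP-D3(BJ)/def2-SVP in the gas phase that comes to 5.0 kcal/mol. Set against the starting level, in electronic energy in the gas phase, the change from B3LYP-D3(BJ)/def2-SVP to B3LYP-D3(BJ)/def2-TZVP//B3LYP-D3(BJ)/def2-SVP raises the barrier, counted from the separated molecules, by 4.3 kcal/mol. For the whole step this level has a reaction energy of -20.8 kcal/mol in electronic energy between the separate, relaxed molecules of the two sides at B3LYP-D3(BJ)/def2-TZVP//B3LYP-D3(BJ)/def2-SVP in the gas phase.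

Next comes the level without the dispersion term in its name. Here we meet a barrier in electronic energy above the separated molecules at B3LYP/6-31G(d)//B3LYP-D3(BJ)/def2-SVP in the gas phase that comes to 11.8 kcal/mol. As for the shift, in electronic energy in the gas phase, the change from B3LYP-D3(BJ)/def2-SVP to B3LYP/6-31G(d)//B3LYP-D3(BJ)/def2-SVP raises the barrier, counted from the separated molecules, by 11.1 kcal/mol. The accompanying value for the step is a reaction energy of -17.0 kcal/mol in electronic energy between the separate, relaxed molecules of the two sides at B3LYP/6-31G(d)//B3LYP-D3(BJ)/def2-SVP in the gas phase.

Two levels with other names are left. One of them keeps the basis set of the geometries and returns a barrier in electronic energy above the separated molecules at ωB97X-D/def2-SVP//B3LYP-D3(BJ)/def2-SVP in the gas phase that comes to 5.6 kcal/mol. For that one, in electronic energy in the gas phase, the change from B3LYP-D3(BJ)/def2-SVP to ωB97X-D/def2-SVP//B3LYP-D3(BJ)/def2-SVP raises the barrier, counted from the separated molecules, by 4.9 kcal/mol. Its energy for the step is a reaction energy of -34.1 kcal/mol in electronic energy between the separate, relaxed molecules of the two sides at ωB97X-D/def2-SVP//B3LYP-D3(BJ)/def2-SVP in the gas phase.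

What does the remaining level say? It supplies a barrier in electronic energy above the separated molecules at M06-2X/6-311+G(d,p)//B3LYP-D3(BJ)/def2-SVP in the gas phase that comes to 5.3 kcal/mol. For the step it has a reaction energy of -31.3 kcal/mol in electronic energy between the separate, relaxed molecules of the two sides at M06-2X/6-311+G(d,p)//B3LYP-D3(BJ)/def2-SVP in the gas phase. Against the level of the geometries, in electronic energy in the gas phase, the change from B3LYP-D3(BJ)/def2-SVP to M06-2X/6-311+G(d,p)//B3LYP-D3(BJ)/def2-SVP raises the barrier, counted from the separated molecules, by 4.6 kcal/mol.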